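On the board we have `Cc1o[n:11][n:9][cH:7]1>>CC1=[C+:7][NH:9][N-:11]O1` and, beside it, `[H]/N=[C:1]1\OC(=O)[N:8]=[C:4]1N>>[H]/N=[C:1]1\OC(=O)[N:8]1[C-:4]=[NH2+]`. When a hydrogen shift from carbon to nitrogen on a methyl-bearing ring and a ring contraction in which a carbon passes from carbon to nitrogen are each followed from electronic energy to free energy, how close do their barriers lie at the start, how close at the end, and which one is the higher?

We begin with the first reaction. The reactant, `Cc1o[n:11][n:9][cH:7]1`, is a five-membered ring. Going round it we meet an oxygen, then N11, then N9, then C7, and finally a carbon that bears a methyl group and closes the circle back to the oxygen. The ring holds one oxygen, two neighbouring nitrogens and two carbons. C7 carries H7, the one hydrogen that sits on the ring itself; the other three hydrogens belong to the methyl group. We count four bonds to hydrogen in this molecule, all of them to carbon. One bond breaks and one forms. C7-H7 breaks, and N9-H7 forms. C7 and N9 are direct neighbours in the ring, and H7 goes from the one to the other. We look at the product, `CC1=[C+:7][NH:9][N-:11]O1`, and find the ring intact, with the same five members in the same sequence. N9 now bears the former H7. C7 has no hydrogen and is drawn with a positive formal charge, N11 is drawn with a negative one, and a double bond joins C7 to the methyl-bearing carbon. What is new at the end is a bond between nitrogen and hydrogen and a pair of formal charges inside the ring. The methyl group and the oxygen stay where they were.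

We turn to the second reaction. Its reactant, `[H]/N=[C:1]1\OC(=O)[N:8]=[C:4]1N`, is a five-membered ring too. Going round we meet C1, an oxygen, a carbonyl carbon, N8 and C4, which closes the circle back to C1. C1 carries an imine group outside the ring, a double-bonded nitrogen with one hydrogen on it. C4 carries an amino group and is drawn with a double bond to N8. We count three bonds to hydrogen, all of them to nitrogen, one on the imine group and two on the amino group. Again one bond breaks and one forms. C1-C4 breaks, and C1-N8 forms. C4-N8 drops to a single bond. At the saddle point the reacting atoms C1, C4 and N8 form a ring of three atoms. What remains in the product, `[H]/N=[C:1]1\OC(=O)[N:8]1[C-:4]=[NH2+]`, is a four-membered ring. Its members are C1, the oxygen, the carbonyl carbon and N8. C4 has left the ring and is attached to N8 as a substituent. C4 is drawn with a negative formal charge and a double bond to its own nitrogen, which keeps both hydrogens and is drawn with a positive charge. The imine group on C1 and the carbonyl group are untouched.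

We step back and hold the two drawings against each other. Both reactants are rings of five with one oxygen among the members. Both products are drawn with one positive and one negative formal charge, where the reactants are drawn with none. In both, something leaves a carbon and arrives at the nitrogen next to it: a hydrogen in the first reaction, a ring carbon in the second reaction. The differences are several. The first reaction keeps its ring size, while the second reaction goes from five members to four. The first reaction has a methyl group on its ring; the second reaction has a carbonyl, an imine and an amino group. The hydrogens sit on carbon in the first reaction and on nitrogen in the second reaction. The new formal charges sit on ring atoms in the first reaction and outside the ring in the second reaction. Reading the bond changes off the two drawings, one or more of the bonds that form or break in the first reaction end at a hydrogen atom, in the second reaction none does; both start from one molecule and end as one.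

All barriers here stand at ωB97M-V/def2-TZVP on geometries from B3LYP-D3(BJ)/def2-SVP in the gas phase; each barrier is counted from the minimum at the reactant end of the path. Zero-point and thermal terms come from a frequency calculation at B3LYP-D3(BJ)/def2-SVP, at 298.15 K. The barrier of the first reaction, kind by kind, in kcal/mol: 94.3 (electronic energy), 90.2 (with zero-point energy), 90.3 (enthalpy), 90.1 (free energy, harmonic, 1 atm), 90.1 (free energy, low modes after Grimme, 1 M). From electronic energy to free energy, the second reaction's barrier in kcal/mol reads 94.6 (electronic energy), 91.9 (zero-point energy added), 91.9 (enthalpy), 91.8 (free energy, harmonic, 1 atm), 91.8 (free energy, low modes after Grimme, 1 M). From 1 atm to 1 M neither free-energy barrier moves: in each reaction one species becomes one saddle point. What is left of the last step once the standard state is set aside, 0.0 in the first reaction and 0.0 kcal/mol in the second, is the low modes' treatment after Grimme.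

For the hydrogen shift and the ring contraction side by side, the calculation finds that the two barriers, within 1.0 kcal/mol of each other in electronic energy, lie 1.7 kcal/mol apart in free energy (low modes after Grimme, 1 M), the second reaction's the higher. Computed for the move of H7 from C7 to N9, -4.1 kcal/mol is the first reaction's zero-point step; the 624 reactions from one molecule, where a hydrogen goes from carbon to nitrogen, have a median of -3.9, with the first tenth at -4.9 and the last at -3.1 kcal/mol: it lies between the two tenths. In the passage of C1 from C4 to N8 the family is another one: among the 665 reactions from one molecule with no hydrogen among the atoms whose bonds form or break, whose changing bonds close a ring of three, the zero-point step has a median of -1.8 and its first and last tenth at -2.6 and -1.0 kcal/mol: the second reaction's, -2.7 kcal/mol, lies below the first. Side by side now, hydrogen shift and ring contraction: zero-point energy shifts the first reaction's barrier by -4.1 and the second reaction's by -2.7 kcal/mol; 1.4 kcal/mol lies between the two steps, and the lower one is the first reaction's. C7-H7 is the bond to hydrogen that breaks, and the first reaction has four modes above 2,500 cm-1 in the reactant and three at the saddle point; the second has three and three; in both the first count equals the number of bonds to hydrogen atoms. Dividing each molecule's motions at the same line, we get that of the two zero-point steps the modes above 2,500 cm-1 give -4.7 in the first reaction and -0.2 kcal/mol in the second, 4.5 kcal/mol apart, the lower in the first reaction; all other modes together give +0.6 in the first and -2.5 kcal/mol in the second. Placing the hydrogen shift beside the ring contraction, we find that the zero-point step is the lower where a hydrogen is among the atoms whose bonds form or break, as in 79 of 100 pairs of this kind. In the first reaction the bond to hydrogen that is being broken has lost its stiff stretch at the saddle point: that motion has become the way over the barrier; half a quantum of a stretch near 3,000 cm-1, some 4 kcal/mol, is no longer there to be paid.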